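Question: what happens along the path of `CS(=O)(=O)[N:7]=[N+:5]=[N-:9].CCC[CH:8]=[CH2:2]>>CCC[C@H:8]1[N:9]=[N:5][N:7](S(C)(=O)=O)[CH2:2]1`, and how high is its barrier?

The ring in which the bonds change holds five atoms: N7, N5 and N9 of the azide `CS(=O)(=O)[N:7]=[N+:5]=[N-:9]`, and C2 and C8 of the alkene `[CH2:2]=[CH:8]CCC`. The three nitrogen atoms form an open chain, with N7-N5 and N5-N9 both drawn as double bonds. N7, at one end of the chain, bears the methanesulfonyl group, whose sulfur atom carries two oxygen atoms and a methyl group. N5, in the middle, has a formal positive charge, and N9, at the other end, a formal negative charge. In the alkene, C2 is the methylene end of the double bond, and C8 bears the propyl chain and one hydrogen. Two bonds form, N7-C2 and N9-C8, and these close the ring. C2-C8 drops to a single bond. N7-N5 drops to a single bond as well. In the drawn product, N5 and N9 are formally neutral, N7 keeps the methanesulfonyl group and C8 keeps the propyl chain. The ring therefore has N7 next to the methylene carbon C2, and N9 next to C8, the carbon with the propyl chain.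

As drawn, from left to right, this step is a 1,3-dipolar cycloaddition of an azide to an alkene. Along the path the bonds change in one stage.

Two conventions apply in this answer. Unless something else is named, barriers are counted from the complex of the two partners and given in electronic energy, in the gas phase, at B3LYP-D3(BJ)/def2-SVP. Bond orders are Wiberg bond orders in the IAO basis.

The answer now follows the reacting atoms along the path. The pairs to watch are N7 with C2 and N9 with C8. The point at 1% of the stretch of the path in which the bonds change has an electronic energy at B3LYP-D3(BJ)/def2-SVP in the gas phase of 11.2 kcal/mol above the complex of the two partners, with 2.55 Å for N7-C2 (bond order 0.05), 2.56 Å for N9-C8 (0.05).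

Where does the transition state lie? The transition state is reached at 41% of the stretch of the path in which the bonds change.

How far have the bond changes come there? Judged by how far the bond changes have come at the transition state, 35% on average (under 40% early, over 60% late), the transition state is early; the per cent of the stretch says where it lies on the way, which is another measure.

How high is that transition state? The calculation gives a barrier of 20.2 kcal/mol above the complex of the two partners, in electronic energy at B3LYP-D3(BJ)/def2-SVP in the gas phase. Beside it stands a barrier of 23.8 kcal/mol above the complex of the two partners, in electronic energy at ωB97M-V/def2-TZVP//B3LYP-D3(BJ)/def2-SVP in the gas phase.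

Then N7-C2 and N9-C8 are the bonds to read again. The point at 76% of the stretch of the path in which the bonds change has an electronic energy at B3LYP-D3(BJ)/def2-SVP in the gas phase of 6.0 kcal/mol above the complex of the two partners, with 1.81 Å for N7-C2 (bond order 0.75), 1.80 Å for N9-C8 (0.76). At 76% of that stretch the path is not yet at its end: the energy there lies 26.6 kcal/mol above the minimum at the product end of the path. The step has a reaction energy that comes to -20.6 kcal/mol between the minima at the two ends of the path, in electronic energy at B3LYP-D3(BJ)/def2-SVP in the gas phase.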